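I start with what the forecaster could see. It had the two drawn structures, the list of bonds that change, the chair shape of the ring and the question. It had no energy, no length and no bond order from any calculation.

I look at the same drawing. The reactant is `C/[CH:3]=[CH:6]/[CH2:2][O:5]/[CH:4]=[CH:1]\CC#N`. The product is `C[C@H:3]([CH:6]=[CH2:2])[C@@H:1](CC#N)[CH:4]=[O:5]`. O5 links two pieces. One piece runs from C2 through C6 to C3, and C3 carries a methyl group. The other piece is C4 and C1, and C1 carries a cyanomethyl group. C1-C3 forms. O5-C2 breaks. C4-O5 rises to a double bond, and so does C2-C6. C1-C4 drops to a single bond, and so does C6-C3. The six reacting atoms close a ring at the transition state, in a chair.

Now the forecaster's line of thought. The forecaster reasoned that the exchange of bonds ends in a carbonyl group and should release energy. It thought the two substituents would matter only a little. The methyl group on C3 was expected to cost something at the forming bond, and it was also expected to support positive character on the allyl piece. The forecaster judged that the cyano group could act only through a saturated carbon, so its pull on C1 should count for little. The forecaster concluded that the barrier should be an ordinary one for a rearrangement of this kind. For the geometry, the forecaster assumed that bond breaking would run somewhat further than bond making. The carbon-oxygen bond was expected to be stretched, while the new carbon-carbon contact was expected to be still long. For the position on the path, the forecaster guessed a central transition state.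

I go to the geometry. I take the breaking bond. In the optimised reactant I find an O5-C2 distance of 1.43 Å at the reactant end of the path. The saddle point has an O5-C2 distance of 2.00 Å at the transition state. On this stretch, the forecast of 1.95 Å for O5-C2 came out 0.05 Å too short, which counts as a hit.

Next the forming bond. The calculation places a C1-C3 distance of 2.42 Å. The forecast of 2.25 Å for C1-C3 came out 0.17 Å too short. Once the bond is made, the structure shows a C1-C3 distance of 1.56 Å at the product end of the path.

How far has each bond come? I need a measure for that: by bond order is meant the Wiberg bond order in the IAO basis, by charge the IAO charge, at B3LYP-D3(BJ)/def2-SVP. The ring holds O5-C2 with a bond order of 0.38 at the transition state and C1-C3 with a bond order of 0.29. In terms of progress, O5-C2 has made 59% of its change in bond order, and C1-C3 has made 30% of its change in bond order. The four bonds that only change their order come next. I read C4-O5 with a bond order of 1.43 and C2-C6 with a bond order of 1.43. On the other side stand C1-C4 with a bond order of 1.47 and C6-C3 with a bond order of 1.49. For the two bonds that form and break, the two forming and breaking bonds have made 45% of their change in bond order on average. As to where the saddle point lies on the path, the blind forecast that the transition state would be central holds: the transition state is central.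

A look at the oxygen. O5 begins with a charge of -0.34 e on O5 at the reactant end of the path and then has a charge of -0.42 e on O5 at the transition state.

Only the energies are left. The convention comes before them: the level is ωB97M-V/def2-TZVP//B3LYP-D3(BJ)/def2-SVP in the gas phase and the energies are given in electronic energy, unless something else is named; a barrier is counted from the minimum at the reactant end of the path. From end to end the rearrangement has a -14.4 kcal/mol reaction energy in electronic energy between the minima at the two ends of the path at ωB97M-V/def2-TZVP//B3LYP-D3(BJ)/def2-SVP in the gas phase. The climb to the chair comes out as a barrier of 32.3 kcal/mol in electronic energy above the minimum at the reactant end of the path at ωB97M-V/def2-TZVP//B3LYP-D3(BJ)/def2-SVP in the gas phase. For this height, the blind forecast of 28.5 kcal/mol for the barrier in electronic energy above the minimum at the reactant end of the path at ωB97M-V/def2-TZVP//B3LYP-D3(BJ)/def2-SVP in the gas phase came out 3.8 kcal/mol too low.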